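How high is the climb when this four-membered ring falls apart, and how far along is the ring at the top of it?

Let us go slowly, and begin with a forecaster who had only part of the story. It could see the structures, the bonds that change, the level and the medium, and it could see none of the computed numbers. The reaction as drawn is `CC[C@@:4]1(C(F)(F)F)[CH2:5][C:7](=O)[O:8]1>>CC[C:4](C(F)(F)F)=[O:8].O=[C:7]=[CH2:5]`.

As drawn, from left to right, this step is a [2+2] cycloreversion of a beta-lactone to a ketene and a carbonyl compound.

Read the ring atom by atom. It holds four atoms: C4, C5, C7 and O8. C4 carries an ethyl group and a trifluoromethyl group, C5 is a methylene carbon, and C7 bears the carbonyl oxygen. Two ring bonds break, C5-C4 and O8-C7. The other two ring bonds stay: C4-O8 rises to a double bond in `CCC(=O)C(F)(F)F`, and C5-C7 rises to a double bond in `C=C=O`.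

The forecaster reasoned that two sigma bonds would be lost and that two pi bonds of no special strength would be gained in return. It thought the ketene fragment would be an energy-rich product. The forecaster judged the barrier from that poor exchange. The forecaster expected C5-C4 and O8-C7 both to be clearly stretched at the transition state. It reasoned that the ketone double bond at C4-O8 would already be forming to recover some energy. It reasoned that the products would lie above the reactant. The transition state should therefore look more like the fragments than the intact ring.

Now the calculation, one question at a time. What follows is free energy (harmonic, 1 M) at M06-2X/def2-TZVP on geometries from B3LYP-D3(BJ)/def2-SVP in the gas phase wherever nothing else is named, with each barrier counted from the reactant at its lowest located minimum. Between the two sides stands a reaction energy of 15.3 kcal/mol in free energy (harmonic, 1 M) between the separate, relaxed molecules of the two sides at M06-2X/def2-TZVP//B3LYP-D3(BJ)/def2-SVP in the gas phase. For the climb itself the calculation gives a 56.0 kcal/mol barrier in free energy (harmonic, 1 M) above the reactant at its lowest located minimum at M06-2X/def2-TZVP//B3LYP-D3(BJ)/def2-SVP in the gas phase. The blind forecast of 51.0 kcal/mol for the barrier in free energy (harmonic, 1 M) above the reactant at its lowest located minimum at M06-2X/def2-TZVP//B3LYP-D3(BJ)/def2-SVP in the gas phase lies 5.0 kcal/mol under the calculated value.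

Next comes the saddle point itself. It has a single imaginary frequency of 554i cm-1, and the path has a single stage. Of the stretching of the two breaking bonds in the imaginary mode, O8-C7 makes up 58%.

Now each breaking bond in turn. The carbon-carbon ring bond runs from C5-C4 at 1.54 Å at the reactant end of the path to C5-C4 at 2.14 Å at the transition state. The forecast of 2.10 Å for C5-C4 is 0.04 Å shorter than the calculated value and counts as a hit. The carbon-oxygen ring bond runs from O8-C7 at 1.38 Å at the reactant end of the path to O8-C7 at 1.91 Å at the transition state. The forecast of 2.05 Å for O8-C7 is 0.14 Å longer than the calculated value and counts as a hit.

Lengths tell one part of the story, and the electrons tell another. By bond order is meant the Wiberg bond order in the IAO basis, by charge the IAO charge, at B3LYP-D3(BJ)/def2-SVP. Take the four ring atoms one by one, each with its pair of charges. C5 starts with a charge of -0.33 e on C5 at the reactant end of the path and then has a charge of -0.45 e on C5 at the transition state. C4 starts with a charge of 0.19 e on C4 at the reactant end of the path and then has a charge of 0.31 e on C4 at the transition state. O8 begins with a charge of -0.36 e on O8 at the reactant end of the path and then carries a charge of -0.46 e on O8 at the transition state. C7 begins with a charge of 0.53 e on C7 at the reactant end of the path and then carries a charge of 0.50 e on C7 at the transition state.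

Now for the bonds themselves. The pair that break have C5-C4 with a bond order of 0.38 and O8-C7 with a bond order of 0.34. The pair of ring bonds that stay have C5-C7 with a bond order of 1.35 and C4-O8 with a bond order of 1.38. C5-C4 has made 61% of its change in bond order, and O8-C7 has made 67% of its change in bond order. The two breaking bonds have made 64% of their change in bond order on average. The blind forecast that the transition state would be late holds: the saddle point is late.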